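The reactant `COC(=O)[C:4]1=[C:7](c2ccccc2)[O:10][C:3](=[O:5])[C:2]1=[O:8]` is built on a five-membered ring with one oxygen in it. The ring oxygen O10 is bonded to C3 and C7. C3 carries the carbonyl oxygen O5, and its other ring neighbour is C2, which carries a second carbonyl oxygen, O8. C2 is bonded in turn to C4, which bears the methyl ester group. C4 is double-bonded to C7, and C7 bears the phenyl group. The carbonyl carbons C2 and C3 are directly bonded to each other; the ester group stands on the ring atom next to C2, the phenyl group on the ring atom next to O10.

The step as drawn is `COC(=O)[C:4]1=[C:7](c2ccccc2)[O:10][C:3](=[O:5])[C:2]1=[O:8]>>COC(=O)[C:4]([C:7](c1ccccc1)=[O:10])=[C:2]=[O:8].[C-:3]#[O+:5]`. The step drawn here, read from left to right, is a loss of carbon monoxide from a furan-2,3-dione to an alpha-oxoketene. Read side against side, O10-C3 breaks and C3-C2 breaks, and C3 leaves with O5 as `[C-:3]#[O+:5]`. Both bonds that break meet at C3. The other product, `COC(=O)[C:4](=[C:2]=[O:8])[C:7](=[O:10])c1ccccc1`, is open-chain: C4 still bears the ester group and C7 still bears the phenyl group. In the drawn structures, O10-C7 rises to a double bond, C2-C4 rises to a double bond, C3-O5 rises to a triple bond, and C4-C7 drops to a single bond. O8 stays on C2, and O10 stays on C7.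

For the energies, barriers are counted from the minimum at the reactant end of the path; unless something else is named they are given in electronic energy, in the gas phase, at B3LYP-D3(BJ)/def2-SVP. For the bonds, bond orders are Wiberg bond orders in the IAO basis. The path has a single stage.

Where on the path does the transition state lie? The transition state comes at 49% of the stretch of the path in which the bonds change, and judged by how far the bond changes have come, the transition state is late. The atoms to watch at this point are O10, C3 and C2. For O10-C3 and C3-C2, at 49% of the stretch of the path in which the bonds change the electronic energy at B3LYP-D3(BJ)/def2-SVP in the gas phase is 31.2 kcal/mol above the minimum at the reactant end of the path, with O10-C3 at 2.07 Å (bond order 0.24), C3-C2 at 2.09 Å (0.35).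

How high is this climb? The calculation gives a barrier in electronic energy above the minimum at the reactant end of the path at B3LYP-D3(BJ)/def2-SVP in the gas phase that comes to 31.2 kcal/mol. Beside it stands a barrier in electronic energy above the minimum at the reactant end of the path at ωB97M-V/def2-TZVP//B3LYP-D3(BJ)/def2-SVP in the gas phase that comes to 28.3 kcal/mol.

Do O10-C3 and C3-C2 change together, or one after the other? Along the path C3-C2 lags behind O10-C3. In numbers, O10-C3 reaches half of its change at 26% of the stretch of the path in which the bonds change, and C3-C2 reaches half of its change at 42% of that stretch.

Once more at O10-C3 and C3-C2, at 97% of the stretch of the path in which the bonds change the electronic energy at B3LYP-D3(BJ)/def2-SVP in the gas phase is 25.6 kcal/mol above the minimum at the reactant end of the path, with O10-C3 at 2.47 Å (bond order 0.07), C3-C2 at 2.67 Å (0.05). At 97% of that stretch the path is not yet at its end: the energy there lies 6.8 kcal/mol above the minimum at the product end of the path. The step has a reaction energy in electronic energy between the minima at the two ends of the path at B3LYP-D3(BJ)/def2-SVP in the gas phase that comes to 18.8 kcal/mol. With the geometries unchanged, a better level, ωB97M-V/def2-TZVP, gives this step a reaction energy of +10.1 kcal/mol.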